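The question asks how high the barrier of the step `COc1ccc([C@@H]2[C@H](C)C(=O)C[C@@H](c3ccc(OC)cc3)N2C(=O)[CH2:2][Cl:8])cc1.CNC(=O)[C@@H](C[S-:9])NC(C)=O>>CNC(=O)[C@@H](C[S:9][CH2:2]C(=O)N1[C@H](c2ccc(OC)cc2)[C@H](C)C(=O)C[C@H]1c1ccc(OC)cc1)NC(C)=O.[Cl-:8]` stands and how long C2-S9 and C2-Cl8 are at its transition state. The forecaster reasoned that the sulfur anion would attack the methylene carbon C2 and expel chloride. As drawn, from left to right, this step is a displacement of chloride from a chloroacetamide by a thiolate. The substrate is a six-membered ring ketone whose nitrogen bears the chloroacetyl group, and C2 is the methylene carbon between the amide carbonyl and Cl8. S9 is the anionic sulfur of the cysteine thiolate. C2-S9 forms and C2-Cl8 breaks.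

The forecaster argued that the neighbouring amide carbonyl should help, since its acceptor orbital would mix with the breaking bond. The forecaster judged that C2 would be open to attack, because the acyl arm could rotate away from the ring and its aryl groups. The forecaster pictured a well-bound adduct of the two partners as the reference, with the thiolate held by its own backbone amide hydrogens. Those contacts should survive in part at C2, and the charge should be more diffuse at the transition state, so the adduct would be favoured somewhat over it. The forecaster expected this bound resting state to raise the barrier slightly. The step should be clearly exothermic, because a strong carbon-sulfur bond would form and chloride would be a very stable anion. The transition state should therefore be somewhat early, with C2-Cl8 stretched only in part and C2-S9 well above its product value.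

No DFT was run here: OrbMol v2 is a neural network potential fitted to ωB97M-V/def2-TZVPD data; only one starting conformer was followed. What follows is electronic energy from OrbMol v2 in the gas phase, with each barrier counted from the complex of the two partners, wherever nothing else is named. The calculation gives a 4.5 kcal/mol barrier. The blind forecast of 9.0 kcal/mol for the barrier came out 4.5 kcal/mol too high.

Next comes the geometry of the saddle point, which has an angle S9-C2-Cl8 of 177° at the transition state. The bond orders are of Wiberg's kind from GFN2-xTB and the charges are GFN2-xTB charges, on the potential's geometries. The two changing bonds appear there as C2-S9 with a bond order of 0.33 at the transition state and C2-Cl8 with a bond order of 0.53.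

On the chlorine side, the substrate carries a C2-Cl8 distance of 1.83 Å at the reactant end of the path. The saddle point has a C2-Cl8 distance of 2.13 Å at the transition state. The forecast of 2.22 Å for C2-Cl8 came out 0.09 Å too long, which counts as a hit. On the sulfur side, the product has a C2-S9 distance of 1.81 Å at the product end of the path. The computed saddle point shows a C2-S9 distance of 2.55 Å at the transition state. The forecast of 2.52 Å for C2-S9 came out 0.03 Å too short, which counts as a hit.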